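A: Which bonds have to be made and broken in this reaction, atom by atom: `COC(=O)[C:7]1=[C:6](c2ccccc2OC)[O:3][C:2](=[O:1])[C:5]1=[O:8]>>COC(=O)[C:7]([C:6](c1ccccc1OC)=[O:3])=[C:5]=[O:8].[C-:2]#[O+:1]`?

B: None is made here: O3-C2 and C2-C5 are the two bonds that break. As drawn, from left to right, this step is a loss of carbon monoxide from a furan-2,3-dione to an alpha-oxoketene.

The reactant is a five-membered ring of C2, C5, C7, C6 and O3, with O3 as its one ring oxygen. C2 is a carbonyl carbon, double-bonded to O1, and it is bonded to O3 on one side and to C5 on the other. C5 is a second carbonyl carbon, double-bonded to O8 and joined to C7. C7 and C6 share the ring's carbon-carbon double bond. C7 carries a methyl ester group. C6 carries a phenyl ring with a methoxy group on the carbon next to the point of attachment.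

C2 leaves with O1 as carbon monoxide, where C2-O1 is drawn as a triple bond, with a formal negative charge on C2 and a formal positive charge on O1. The organic product is an open chain. O3-C6 rises to a double bond, and C6 is a ketone carbon in that product. C7-C6 drops to a single bond. C5-C7 rises to a double bond, and C5 is then the ketene carbon, with one double bond to C7 and one to O8.

All barriers rest on electronic energies from B3LYP-D3(BJ)/def2-SVP; no structure was relaxed in a solvent model: each such model acts on the gas-phase geometries as they are; barriers are heights above the reactant at its lowest located minimum. The barrier of this step is 29.7 kcal/mol in the gas phase, 31.4 kcal/mol in a conductor-like polarizable continuum model of toluene, and the shift is +1.7 kcal/mol. Taking the 368 counted steps of the class together, the median shift of the barrier is +1.7 kcal/mol; eight of ten lie between +0.9 kcal/mol and +2.0 kcal/mol; this step is one of the counted; it lies within that span. Turning to a further step of this class, add 1.7 kcal/mol to its barrier in the gas phase to estimate the one in the conductor-like model of toluene; the margin that goes with the estimate is 0.8 kcal/mol, the farthest that the span runs from its median; no error of a continuum model is in that margin, only the spread of the shift. For the step at hand, 29.7 kcal/mol plus 1.7 kcal/mol gives 31.4 kcal/mol, the very value computed in the conductor-like model of toluene, to the tenth; with nothing added the gap would be 1.7 kcal/mol.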